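The bonds to be made and broken in `COC(=O)O[C@@H]1C[C@H:7]2[CH:1]=[CH:9][C@@H:8]1[C:3](=O)[O:6]2>>O=[C:3]=[O:6].COC(=O)O[C@@H]1C[CH:7]=[CH:1][CH:9]=[CH:8]1` are these: C8-C3 and C7-O6 break, and no pair of atoms that starts unbonded ends bonded.

As drawn, from left to right, this step is a retro-Diels-Alder loss of carbon dioxide from the bicyclic adduct of a 2-pyrone and an alkene.

What is the reactant? It has a six-membered carbon ring made up of C7, C1, C9, C8 and two unlabelled carbons. A bridge of C3 and O6 spans C7 and C8. C3 carries a carbonyl oxygen and O6 links it to C7, so the bridge is a cyclic ester.

What sits at the reacting atoms? C7 and C8 each carry one hydrogen. C7 has a methylene neighbour in the ring, and C8 has a ring carbon that bears a methyl carbonate group. C1 and C9 each carry one hydrogen and share the one ring double bond of the reactant.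

What are the products? One is carbon dioxide, made up of C3, O6 and the carbonyl oxygen, and O6-C3 rises to a double bond. The other is a cyclohexadiene: C1-C7 rises to a double bond, C8-C9 rises to a double bond, and C9-C1 drops to a single bond.

A solvent model enters by single points alone, on the geometries optimised in the gas phase; barriers are heights above the reactant at its lowest located minimum; barriers are told in electronic energy, at B3LYP-D3(BJ)/def2-SVP.

For this step the calculation gives a barrier of 29.3 kcal/mol in a conductor-like polarizable continuum model of acetonitrile and of 29.5 kcal/mol in the SMD (solvation model based on density) continuum model of acetonitrile, a shift of +0.2 kcal/mol with the change of model.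

Among the steps counted for the class, 400 in all, a median shift of +0.3 kcal/mol is found, and a span of +0.1 kcal/mol to +0.4 kcal/mol for eight of ten; this step is one of the counted; it lies within that span.

Turning to a further step of this class, the barrier in the conductor-like model of acetonitrile plus 0.3 kcal/mol serves as the estimate of the one in the SMD model of acetonitrile, in most cases within 0.2 kcal/mol, the farthest that the span runs from its median; that margin is on the change of model alone; with 0.2 kcal/mol of margin on 0.3 kcal/mol, eight cases of ten share the sign of the shift, while its size runs from +0.1 kcal/mol to +0.4 kcal/mol.

Taking this step as the case, 29.3 kcal/mol plus 0.3 kcal/mol is 29.6 kcal/mol; computed in the SMD model of acetonitrile, the barrier is 29.5 kcal/mol, and that leaves 0.1 kcal/mol, inside the margin; the barrier in the conductor-like model of acetonitrile, left as it is, lies 0.2 kcal/mol from the value computed in the SMD model of acetonitrile.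

How often such an estimate holds was counted on some computed cases of the class; for further cases it may hold less often.

On the same geometries the more reliable ωB97M-V/def2-TZVP puts this step's gas-phase barrier 7.0 kcal/mol higher than B3LYP-D3(BJ)/def2-SVP does.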